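`C[C:8]#[N+:3][O-:9].O=C1CCC[CH:6]=[C:7]1Cl>>C[C:8]1=[N:3][O:9][C@H:6]2CCCC(=O)[C@@:7]12Cl`

`FC(F)(F)[C:8]#[N+:3][O-:9].O=C1CCC[CH:6]=[C:7]1Cl>>O=C1CCC[C@H:6]2[O:9][N:3]=[C:8](C(F)(F)F)[C@@:7]12Cl`

The two reactions drawn here belong to one class: read from left to right, each is a 1,3-dipolar cycloaddition of a nitrile oxide to an alkene.

The single change between the two structures lies on C8: the methyl member carries a methyl group at that carbon, the trifluoromethyl member a trifluoromethyl group. Each nitrile oxide is a chain of C8, N3 and O9, with C8 triple-bonded to N3 and N3 single-bonded to O9; the formal positive charge stands on N3, the formal negative charge on O9. Both members share one alkene partner, a cyclohexenone: a six-membered ring with a ketone carbonyl and a carbon-carbon double bond between C6 and C7. C7 bears a chlorine atom and is bonded to the carbonyl carbon, while C6 bears one hydrogen and is bonded to a ring methylene.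

In both reactions two bonds form, C8-C7 and O9-C6, and no bond breaks as drawn. C7-C6 drops to a single bond, C8-N3 is drawn double in the products, and the formal charges on N3 and O9 are gone. The varied group sits directly on C8, an atom that forms one of the new bonds, and its own bond to C8 is drawn alike on both sides.

Each product is a bicycle: a new five-membered ring of C8, N3, O9, C6 and C7 is fused to the six-membered ring along C7-C6, and the ketone remains. In that product C7 is bonded to chlorine, the carbonyl carbon, C6 and C8, and each product is drawn as one stereoisomer with defined configuration at C6 and C7.

The zero of both barriers is the separated molecules; the geometries come from B3LYP-D3(BJ)/def2-SVP for both levels; a gap is called only where it is larger than 1.0 kcal/mol; the kind of energy and the medium stay the same throughout: electronic energy, in the gas phase. The methyl member comes to a barrier of 5.4 kcal/mol at B3LYP-D3(BJ)/def2-SVP, the trifluoromethyl member to one of 7.7 kcal/mol: the two lie 2.3 kcal/mol apart, and the methyl member has the lower barrier. The methyl member's barrier stands at 9.1 kcal/mol and the trifluoromethyl member's at 11.8 kcal/mol at B3LYP-D3(BJ)/def2-TZVP; between the two lies a gap of 2.7 kcal/mol, the methyl member being the lower. The change from B3LYP-D3(BJ)/def2-SVP to B3LYP-D3(BJ)/def2-TZVP moves the methyl member's barrier by +3.7 kcal/mol and the trifluoromethyl member's by +4.1 kcal/mol; the gap, the trifluoromethyl member's barrier less the methyl member's, goes from +2.3 kcal/mol to +2.7 kcal/mol: a move of 0.4 kcal/mol. For the 781 pairs counted in this class, which 884 reactions make up, 2.8 kcal/mol is the median size of a barrier's move and 0.3 kcal/mol that of a gap's; eight of ten gaps move by 0.7 kcal/mol or less; 445 of the pairs have a gap that is called at B3LYP-D3(BJ)/def2-SVP: at B3LYP-D3(BJ)/def2-TZVP the order is kept in 378 of these, turned round in none and too close to call in 67; the count holds this pair too. If a further pair of this class is in question, carry the gap over from B3LYP-D3(BJ)/def2-SVP to B3LYP-D3(BJ)/def2-TZVP unchanged and allow 0.7 kcal/mol, which covers eight cases of ten; a single barrier is another matter: its median move, 2.8 kcal/mol, is at least twice the gap's, 0.3 kcal/mol; these numbers leave aside how near either level comes to the truth. This pair's own move of the gap, 0.4 kcal/mol, lies within the 0.7 kcal/mol of eight in ten; and the order stands: the lower barrier is the methyl member's at B3LYP-D3(BJ)/def2-SVP and at B3LYP-D3(BJ)/def2-TZVP.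

How often such an estimate holds was counted on some computed cases of the class; for further cases it may hold less often.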